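At the sight of the two structures, the forecaster thought of the boron atom and the two oxygens bound to it. The step in question is `C[C:7]#[C:2]C.c1coc(O[BH:6]Oc2ccco2)c1>>C/[C:7](=[CH:2]\C)[B:6](Oc1ccco1)Oc1ccco1`. As drawn, from left to right, this step is a hydroboration of an alkyne by a free monomeric borane, boron and hydrogen adding to one side over four centres. Partner A is `C[C:7]#[C:2]C`, which bears C2 and C7, and partner B is `[BH:6](Oc1ccco1)Oc1ccco1`, which bears H6 and B6.

Read from the drawing, partner A is a chain of four carbons with its triple bond between C2 and C7, and each of these two carbons carries one methyl group. Partner B has one boron atom, B6, bound to the hydrogen H6 and to two oxygens, and each oxygen leads to a five-membered furan ring. The drawn product has B6 on C7 and the former H6 on C2, and both oxygen substituents stay on boron. C7-B6 and C2-H6 form, and B6-H6 breaks.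

The forecaster reasoned that the oxygens would feed lone-pair density into the empty p orbital on boron, and that boron would be a much weaker electrophile as a result. It reasoned that the engagement of the pi bond by boron would be blunted. The forecaster thought that more of the work would then fall to the hydride shift. The forecaster assumed that the furan rings would withdraw somewhat and keep boron a little more acidic than plain alkoxy groups would. The forecaster inferred a figure for the barrier above the complex from that balance. The forecaster concluded that a poor acceptor would give a more synchronous transition state, nearer the middle of the path. It judged that the transition state would be central. The forecaster expected a stretched B6-H6 and a C7-B6 still beyond its final length, with a figure for each.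

For the calculation, the level is ωB97X-D/def2-TZVP//B3LYP-D3(BJ)/def2-SVP in the gas phase and the energies are given in electronic energy, unless something else is named; a barrier is counted from the complex of the two partners. The path has a single stage. What does it cost to reshape the partners, and what does their contact pay back? The 12.1 kcal/mol of electronic energy to distort partner A, the 30.4 kcal/mol of electronic energy to distort partner B and the electronic interaction energy of -25.9 kcal/mol between them add up to the barrier of 16.6 kcal/mol in electronic energy above the separated molecules at B3LYP-D3(BJ)/def2-SVP in the gas phase. For the step itself, the calculation yields a 25.7 kcal/mol barrier in electronic energy above the complex of the two partners at ωB97X-D/def2-TZVP//B3LYP-D3(BJ)/def2-SVP in the gas phase. The blind forecast of 22.0 kcal/mol for the barrier in electronic energy above the complex of the two partners at ωB97X-D/def2-TZVP//B3LYP-D3(BJ)/def2-SVP in the gas phase came out 3.7 kcal/mol too low. The whole step carries a reaction energy of -37.3 kcal/mol in electronic energy between the minima at the two ends of the path at ωB97X-D/def2-TZVP//B3LYP-D3(BJ)/def2-SVP in the gas phase.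

The geometry comes next, beginning with the new bond from boron to carbon. The optimised structures have a C7-B6 distance of 1.56 Å at the product end of the path and a C7-B6 distance of 1.68 Å at the transition state. The forecast of 1.95 Å for C7-B6 came out 0.27 Å too long. The bond that boron gives up runs from a B6-H6 distance of 1.19 Å at the reactant end of the path to a B6-H6 distance of 1.26 Å at the transition state. The forecast of 1.38 Å for B6-H6 came out 0.12 Å too long. The new bond to hydrogen has a C2-H6 distance of 1.64 Å and a C2-H6 distance of 1.09 Å at the product end of the path.

Lengths alone leave the electronic side of the step open. Among the frontier orbitals, the gap from the HOMO of partner A to the LUMO of partner B at B3LYP-D3(BJ)/def2-SVP, 6.3 eV, is smaller than the gap from the HOMO of partner B to the LUMO of partner A at B3LYP-D3(BJ)/def2-SVP, 7.4 eV. For the electron count that comes next, the bond orders are of Wiberg's kind, in the IAO basis and the charges are IAO charges, at B3LYP-D3(BJ)/def2-SVP. Between the two molecules, partner A has given up 0.27 e of charge at the transition state, and partner B has taken up 0.27 e of charge at the transition state.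

How far have the bonds come? The saddle point carries a bond order of 0.64 for C7-B6 at the transition state, a bond order of 0.21 for C2-H6 and a bond order of 0.66 for B6-H6. Each of these can be set on the scale of its own change. C7-B6 has made 62% of its change in bond order, and C2-H6 has made 22% of its change in bond order. B6-H6 has made 31% of its change in bond order. The three forming and breaking bonds have made 38% of their change in bond order on average. The blind forecast that the transition state would be central does not hold: the transition state is early.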